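All right, here is what we have on the board: `[H]/[N:7]=[CH:4]\N.C[CH2:8][C:3](C)(O)[OH:5]>>C[C:3](O)=[O:5].C[CH2:8][CH:4](N)[NH2:7]`. Start with `[H]/[N:7]=[CH:4]\N`. C4 carries one hydrogen and an amino group, and its double bond goes to N7, which carries a hydrogen of its own. Now `C[CH2:8][C:3](C)(O)[OH:5]`. C3 carries four groups: a methyl group, a hydroxyl group, a second hydroxyl group, whose oxygen O5 holds H5, and C8. C8 is a methylene carbon with a methyl group on it.

Now the right-hand side. In `C[C:3](=[O:5])O`, C3 still has its methyl group and its other hydroxyl group, and O5 is doubly bonded to it. In `C[CH2:8][CH:4](N)[NH2:7]`, C4 carries its amino group, N7 with the former H5 on it, and C8. So two bonds form, C4-C8 and N7-H5, and two break, C8-C3 and H5-O5. C3-O5 rises to a double bond and C4-N7 drops to a single bond. The atoms to follow are C4, C8, C3, O5, H5 and N7, and at the transition state they form a ring of six atoms.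

Two things are open. Where on the path does the transition state lie? And do the bonds change together or one after the other?

We want heights along the way. What follows is electronic energy at B3LYP-D3(BJ)/def2-SVP in the gas phase wherever nothing else is named, with each barrier counted from the complex of the two partners. We also want a measure for each bond. Bond orders are Wiberg bond orders in the IAO basis.

H5 and C8 are the atoms to watch, each with one bond to give up and one to take on. 1% into the stretch of the path in which the bonds change, the electronic energy at B3LYP-D3(BJ)/def2-SVP in the gas phase stands at 21.3 kcal/mol above the complex of the two partners; C4-C8 is 2.79 Å long (bond order 0.01), N7-H5 is 1.60 Å long (0.19), C8-C3 is 1.73 Å long (0.89), H5-O5 is 1.00 Å long (0.69).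

From here we go to the top of the climb, the place where the path has its saddle point. The transition state comes at 47% of the stretch of the path in which the bonds change, and judged by how far the bond changes have come, the transition state is late. The climb to it is a barrier in electronic energy above the complex of the two partners at B3LYP-D3(BJ)/def2-SVP in the gas phase that comes to 59.0 kcal/mol. Right beside it stands a barrier in electronic energy above the complex of the two partners at ωB97M-V/def2-TZVP//B3LYP-D3(BJ)/def2-SVP in the gas phase that comes to 65.9 kcal/mol.

Next we take the four bonds in two pairs, beginning with the pair on H5. H5-O5 is half changed at 27% of the stretch of the path in which the bonds change, and N7-H5 is half changed at 28% of that stretch. Along the path H5-O5 and N7-H5 change together, and at the transition state, H5-O5 and N7-H5 are about equally far along.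

Then comes the pair on C8, the carbon that changes partner from C3 to C4. C8-C3 is half changed at 38% of the stretch of the path in which the bonds change, and C4-C8 is half changed at 63% of that stretch. Along the path C8-C3 changes before C4-C8. As for the pair on H5 beside the new carbon-carbon bond, along the path N7-H5 changes before C4-C8, and along the path C4-C8 lags behind H5-O5.

Our next stop lies on the far side of the saddle point, and we read the same four bonds there, C4-C8 among them. 99% into the stretch of the path in which the bonds change, the electronic energy at B3LYP-D3(BJ)/def2-SVP in the gas phase stands at 24.7 kcal/mol above the complex of the two partners; C4-C8 is 1.77 Å long (bond order 0.87), N7-H5 is 1.02 Å long (0.86), C8-C3 is 2.83 Å long (0.01), H5-O5 is 1.83 Å long (0.05). The point at 99% of that stretch is not the path's end: its energy stands 22.1 kcal/mol above the minimum at the product end of the path. The calculation finds a 2.6 kcal/mol reaction energy in electronic energy between the minima at the two ends of the path at B3LYP-D3(BJ)/def2-SVP in the gas phase.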